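The reactant side holds two molecules, shown with the product in `C[C:7]([CH:1]=[CH2:4])=[CH2:6].c1csc([CH:9]=[O:5])c1>>C[C:7]1=[CH:1][CH2:4][C@H:9](c2cccs2)[O:5][CH2:6]1`. One is a branched diene: two terminal methylene groups at the ends of a four-carbon chain, with a methyl group on an inner carbon. The other is a thiophene ring that bears an aldehyde group next to the sulfur atom. Two bonds form, C4-C9 and C6-O5, and a six-membered ring with one oxygen atom results. In the calculation, where the path begins, the two partners lie side by side in one complex.

The Wiberg bond orders (IAO basis, at B3LYP-D3(BJ)/def2-SVP) of the bonds that change, each at the reactant end of the path, at the transition state and at the product end: C4-C9 0.01, 0.44, 0.99; C6-O5 0.01, 0.42, 0.97; C1-C7 1.07, 1.42, 1.86; C4-C1 1.90, 1.41, 1.03; C7-C6 1.85, 1.40, 1.01; C9-O5 1.83, 1.39, 0.95. A synchronicity of 1 would mean that the bonds that form or break (C4-C9 and C6-O5) have all gone through the same share of their change in bond order at the transition state; it is 0.98, and the bonds that only change their order are not counted in it. The transition state has a single imaginary frequency of 543i cm-1; of the stretching of the two forming bonds in that mode C4-C9 makes up the largest share, 57%.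

Atom by atom, the IAO charge, at B3LYP-D3(BJ)/def2-SVP, in e at the reactant end of the path, the transition state, the product end: C4 -0.28, -0.29, -0.26; C1 -0.13, -0.10, -0.16; C7 0.02, -0.02, 0.00; C6 -0.30, -0.13, -0.04; C9 0.25, 0.15, 0.10; O5 -0.40, -0.43, -0.40. C9 is the carbon of the aldehyde group, joined to the thiophene ring on one side and to the oxygen O5 on the other; on the way to the transition state C9 has become more negative by 0.10 e: the largest such shift among the labelled atoms. C6 is the methylene end of the diene that sits next to the methyl-bearing carbon C7, and it is the carbon that meets the aldehyde oxygen; the largest shift toward positive charge among the labelled atoms on the way to the transition state is C6's: 0.17 e. The Wiberg orders of an atom's own changing bonds, summed at the reactant end of the path, then at the transition state, then at the product end: C9 (C4-C9 and C9-O5): 1.84, 1.83, 1.94, with a value at the transition state that is neither its lowest nor its highest by as much as 0.10; C6 (C6-O5 and C7-C6): 1.86, 1.82, 1.98, with a value at the transition state that is neither its lowest nor its highest by as much as 0.10.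

For the closure of the ring through an endo transition state in which the reacting atoms form a ring of six, the calculation gives a barrier in electronic energy above the separated molecules at ωB97M-V/def2-TZVP//B3LYP-D3(BJ)/def2-SVP in the gas phase that comes to 28.4 kcal/mol.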